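At the reactant end of the path stand two partners, `C[C:8](C)=[N+:9]=[N-:1]` and `CC(C)(C)C[C:6]#[CH:3]`, with every bond still as drawn. In the diazo compound, C8 carries two methyl groups and is doubly bonded to N9, which bears the formal positive charge; N1, at the end of the chain, bears the formal negative charge. In the alkyne, C6 and C3 share a triple bond, C3 carries the terminal hydrogen, and C6 carries a methylene group with a tert-butyl group on it. The drawn product is `CC(C)(C)C[C:6]1=[CH:3][N:1]=[N:9][C:8]1(C)C`, a ring of five atoms: C8, N9, N1, C3 and C6.

The step drawn here, read from left to right, is a 1,3-dipolar cycloaddition of a diazo compound to an alkyne.

Two bonds form in this step. C8-C6 forms between the carbon with the two methyl groups and the alkyne carbon that bears the methylene group. N1-C3 forms between the terminal nitrogen and the alkyne carbon that bears the hydrogen. C8-N9 drops to a single bond in the ring. C6-C3 is drawn triple in the alkyne and double in the ring. Reading the ring atom by atom, C8 keeps both methyl groups, C3 keeps its hydrogen, C6 keeps the methylene group with its tert-butyl group, and N9 now stands between C8 and N1. The ring as drawn carries no formal charge.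

For the path that joins these structures, here the level is B3LYP-D3(BJ)/def2-SVP in the gas phase, energies are told in electronic energy and a barrier is measured from the complex of the two partners, save where something else is named. Bond orders are Wiberg bond orders in the IAO basis.

The atoms to look at are the pairs that the new bonds join, C8 with C6 and N1 with C3. For these pairs the calculation finds that at 2% of the stretch of the path in which the bonds change, the electronic energy at B3LYP-D3(BJ)/def2-SVP in the gas phase is 9.8 kcal/mol above the complex of the two partners, with C8-C6 at 2.69 Å (bond order 0.05), N1-C3 at 2.59 Å (0.06).

Where does the transition state lie? The transition state lies at 33% of the stretch of the path in which the bonds change.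

Is the transition state early or late? Early or late is judged here by the bond orders: on average the two forming bonds have come 26% of their way at the transition state (early under 40%, late over 60%), which makes it early; the place on the way, in per cent of the stretch, is a second measure.

How high does the path stand at that transition state? The computed climb comes out as a 16.9 kcal/mol barrier in electronic energy above the complex of the two partners at B3LYP-D3(BJ)/def2-SVP in the gas phase, and a second calculation gives an 18.5 kcal/mol barrier in electronic energy above the complex of the two partners at ωB97M-V/def2-TZVP//B3LYP-D3(BJ)/def2-SVP in the gas phase.

The path runs in one stage.

The bonds to look at now are C8-C6 and N1-C3. In the calculation, at 50% of the stretch of the path in which the bonds change, the electronic energy at B3LYP-D3(BJ)/def2-SVP in the gas phase is 12.6 kcal/mol above the complex of the two partners, with C8-C6 at 2.13 Å (bond order 0.50), N1-C3 at 2.09 Å (0.49). The path goes on beyond the point at 50% of that stretch: the energy there is still 60.6 kcal/mol above the minimum at the product end of the path. For the step as drawn, the calculation gives a -48.0 kcal/mol reaction energy in electronic energy between the minima at the two ends of the path at B3LYP-D3(BJ)/def2-SVP in the gas phase.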